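`C[B:3](C)[C@H:7]1[CH:4]=[CH:9][CH:2]=[C:1]1c1ccncc1`

A dimethylboryl group sits on C7 of the reactant, and a pyridyl group sits on the adjacent ring carbon C1, joined through the pyridine carbon para to the ring nitrogen: `C[B:3](C)[C@H:7]1[CH:4]=[CH:9][CH:2]=[C:1]1c1ccncc1>>C[B:3](C)[C@@:1]1(c2ccncc2)[CH:7]=[CH:4][CH:9]=[CH:2]1`. The step drawn here, read from left to right, is a [1,5]-sigmatropic shift of a boryl group around a cyclopentadiene ring. The carbocycle of the reactant has five atoms, running C7, C4, C9, C2, C1 and back to C7. C7 is its one saturated carbon: it bears a hydrogen and the boron atom B3, and single bonds join it to C4 and C1. B3 has three bonds, to its two methyl groups and to C7. The other four ring carbons make up a diene, with double bonds C9-C4 and C1-C2 linked by the single bond C2-C9. C4, C9 and C2 each bear one hydrogen, and C1 bears the pyridyl group in place of a hydrogen. No atom carries a formal charge on either side of the arrow, and the pyridine nitrogen has no bond to boron in either structure.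

In the step, B3-C7 breaks and B3-C1 forms, and the new carbon partner of boron is the direct ring neighbour of the former one. The methyl groups stay on B3, and the pyridyl group stays on C1. C1-C2 drops to a single bond, and C9-C4 drops to a single bond. C7-C4 rises to a double bond, and C2-C9 rises to a double bond. C1 is now the saturated ring carbon, bearing both boron and the pyridyl group, and C7 now bears a hydrogen as its one substituent outside the ring.

Counted from the reactant at its lowest located minimum: electronic energies, gas phase, geometries from B3LYP-D3(BJ)/def2-SVP throughout. +0.1 kcal/mol: by so much this step's barrier moves from M06-2X/def2-TZVP, 7.3 kcal/mol, to ωB97M-V/def2-TZVP, 7.4 kcal/mol. That move has a median of +0.7 kcal/mol in its class (38 steps computed alike) and runs from 0.0 kcal/mol to +0.9 kcal/mol in eight of ten: this step lies inside that span. What to allow for on a next step of this class computed alike: 0.7 kcal/mol around the barrier at M06-2X/def2-TZVP with the class's median added, as in eight of ten or more of these steps. For this step the sum is 8.0 kcal/mol and the barrier at ωB97M-V/def2-TZVP 7.4 kcal/mol: 0.6 kcal/mol apart, within the allowance; taken as it is, the barrier at M06-2X/def2-TZVP misses that at ωB97M-V/def2-TZVP by 0.1 kcal/mol; this step is one of the 38 steps counted.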